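What changes, bond by bond, when this alcohol meets this imine?

Start from the drawing: `[CH3:3][OH:7].C[C:5](C)=[N:2]c1ccc(Br)cc1>>[CH2:3]=[O:7].C[CH:5](C)[NH:2]c1ccc(Br)cc1`.

As drawn, from left to right, this step is an uncatalysed transfer of two hydrogens from an alcohol to an imine.

The alcohol, `[CH3:3][OH:7]`, is methanol: its carbon C3 carries three hydrogens, among them H3, and the oxygen O7, which carries H7. The imine, `C[C:5](C)=[N:2]c1ccc(Br)cc1`, has two methyl groups on C5, and C5 is double-bonded to N2. N2 carries a benzene ring with a bromine para to the nitrogen. H3 passes from C3 to C5: H3-C3 breaks and H3-C5 forms. H7 passes from O7 to N2: O7-H7 breaks and H7-N2 forms. C3-O7 rises to a double bond, which gives formaldehyde, `[CH2:3]=[O:7]`. C5-N2 drops to a single bond, which gives the amine `C[CH:5](C)[NH:2]c1ccc(Br)cc1`. In that amine C5 carries the former H3, both methyl groups and N2, and N2 carries the former H7 and the ring.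

No structure was relaxed in a solvent model: each such model acts on the gas-phase geometries as they are; each barrier stands above the separated molecules; all barriers rest on electronic energies from B3LYP-D3(BJ)/def2-SVP. In the gas phase this step's barrier is 19.0 kcal/mol; in a conductor-like polarizable continuum model of toluene it is 20.1 kcal/mol, and the shift is +1.1 kcal/mol. With 167 steps of this class counted, the shift of the barrier has +0.8 kcal/mol as its median and +0.4 kcal/mol to +1.1 kcal/mol as the span of eight in ten; this step is one of the counted; it lies at the upper edge of that span. Should a further step of the class come up, the class's rule gives that step's barrier in the conductor-like model of toluene as the one in the gas phase plus 0.8 kcal/mol, the margin being 0.4 kcal/mol, the farthest that the span runs from its median; the margin takes up the spread of the shift: how near a continuum model comes to a real solvent is another matter. This step's barrier by the rule is 19.0 kcal/mol plus 0.8 kcal/mol, which is 19.8 kcal/mol; the barrier computed in the conductor-like model of toluene is 20.1 kcal/mol, and that leaves 0.3 kcal/mol, inside the margin; the barrier in the gas phase, left as it is, lies 1.1 kcal/mol from the value computed in the conductor-like model of toluene. B3LYP-D3(BJ)/def2-SVP puts this step's gas-phase barrier too low: on the same geometries ωB97M-V/def2-TZVP gives 30.7 kcal/mol.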